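For the step `COC[C@H]1[C@H](C(=O)OC)[C@H:7]2[N:1]=[N:5][C@@H:6]1[CH:2]=[N:4]2>>COC[C@H]1[C@H](C(=O)OC)[CH:7]=[N:4][CH:2]=[CH:6]1.[N:5]#[N:1]`, how far along its path does the saddle point lie, and where does that stand among the steps of its class?

Two bonds have to be broken, C6-N5 and N1-C7, and the atoms N5 and N1 leave as one molecule, `N#N`. The step drawn here, read from left to right, is a retro-Diels-Alder loss of dinitrogen from the bicyclic adduct of an azine and an alkene.

The reactant `COC[C@H]1[C@H](C(=O)OC)[C@@H:7]2[N:4]=[CH:2][C@H:6]1[N:5]=[N:1]2` is a bicycle with two bridgeheads, C7 and C6, joined by three bridges of two atoms each. One bridge is the pair N1 and N5, joined by a double bond, with N1 on C7 and N5 on C6. Another is the pair C2 and N4, also joined by a double bond, with C2 on C6 and N4 on C7. The remaining bridge is a pair of saturated ring carbons, each with one hydrogen. Any two of the bridges close a six-membered ring with the bridgeheads. The ring made of C7, N1, N5, C6, C2 and N4 has three nitrogens and three carbons.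

As for groups, C7, C6 and C2 each bear one hydrogen, and N1, N5 and N4 bear none. The saturated carbon bonded to C7 carries the methyl ester group, and the saturated carbon bonded to C6 carries the methoxymethyl group. Both groups therefore stand one atom away from a bridgehead.

With N1 and N5 gone, one ring of six remains, `COC[C@@H]1[CH:6]=[CH:2][N:4]=[CH:7][C@H]1C(=O)OC`, made of C7, N4, C2, C6 and the two saturated carbons, with N4 as its only nitrogen. N5-N1 rises to a triple bond. C6-C2 rises to a double bond. C7-N4 rises to a double bond. N4-C2 drops to a single bond. No bond forms between atoms that are apart in the reactant: each of these four changes lies between atoms already joined there. In the product the ester-bearing carbon is bonded to C7, now doubly bonded to N4, and the carbon with the methoxymethyl group is bonded to C6, now doubly bonded to C2.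

Energies are electronic, at B3LYP-D3(BJ)/def2-SVP in the gas phase, counted from the minimum at the reactant end of the path; how far a bond has come means the share made of its change in Wiberg bond order between the path's two ends. This step's barrier is 8.2 kcal/mol and its reaction energy -32.2 kcal/mol. The saddle point in numbers: C6-N5 1.87 Å (bond order 0.55) and N1-C7 1.79 Å (bond order 0.59). At the saddle point the two breaking bonds have come 39% of their way on the mean; its class, 376 steps computed alike, has a median of 39%, with eight of ten from 36% to 42%: this step lies inside that span. Of these steps the half with a reaction energy of -35.3 kcal/mol or under has its saddle points at a median of 38%, the other half at 39%: within a point of each other: in this class the two halves do not part; this step is of the less downhill half. Three classes computed alike, in the order of their median reaction energies, each with that median and with the median of how far the bonds have come at its saddle points: this step's own class, 376 steps: -35.3 kcal/mol, 39%; 176 steps of the kind a 6 pi electrocyclic ring closure: -22.7 kcal/mol, 40%; 648 steps of the kind a [1,5]-sigmatropic hydrogen shift: -1.4 kcal/mol, 49%. Within 3 points of the median of this step's class: there lie eight of ten or more of its steps, and so much a next step of the class has to allow for.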